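`CCC[CH2:6][OH:1].C1CC1[N:3]=[CH2:4]>>CCC[CH:6]=[O:1].C1CC1[NH:3][CH3:4]`

`CCC[CH2:6][OH:1].N#CC[N:3]=[CH2:4]>>CCC[CH:6]=[O:1].N#CC[NH:3][CH3:4]`

As drawn, from left to right, either reaction is an uncatalysed transfer of two hydrogens from an alcohol to an imine.

Same in both: the alcohol is a straight-chain primary alcohol whose chain ends in C6, which carries O1 and H6, with the hydroxyl hydrogen H1 on O1. The partner is in each case an imine whose methylene end, C4, is double-bonded to N3. Two bonds form: H6-C4 and H1-N3. Two break: H6-C6 and O1-H1. H6 passes from C6 to C4, and H1 from O1 to N3. C6-O1 rises to a double bond, and C4-N3 drops to a single bond.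

The one group that is changed stands directly on N3, an atom that gains a bond. In the cyclopropyl member this group is a ring of three carbons. It is joined to N3 through a ring carbon. In the cyanomethyl member it is a methylene carbon bonded to N3 and bearing the cyano group, which puts the cyano group one atom away from N3.

Both members give butanal, with C6 as the aldehyde carbon. The other product is a secondary amine: N3 bears the former H1 and keeps its group, and C4 is now a methyl group holding the former H6.

Electronic energy and the gas phase apply to every barrier here; the geometries come from B3LYP-D3(BJ)/def2-SVP for both levels; the two barriers have the same kind of zero: the separated molecules; no lower barrier is named where the two lie within 1.0 kcal/mol.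

At B3LYP-D3(BJ)/def2-SVP, the cyclopropyl member has a barrier of 19.2 kcal/mol and the cyanomethyl member one of 17.2 kcal/mol; the gap is 2.0 kcal/mol, and the lower barrier is the cyanomethyl member's.

The cyclopropyl member comes to a barrier of 29.6 kcal/mol at ωB97M-V/def2-TZVP, the cyanomethyl member to one of 27.6 kcal/mol; between the two lies a gap of 2.0 kcal/mol, the cyanomethyl member being the lower.

Set against B3LYP-D3(BJ)/def2-SVP, ωB97M-V/def2-TZVP moves the cyclopropyl member's barrier by +10.4 kcal/mol and the cyanomethyl member's by +10.4 kcal/mol; the gap, the cyanomethyl member's barrier less the cyclopropyl member's, stays at -2.0 kcal/mol: unchanged to the tenth.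

With 192 pairs of 189 reactions of this class counted, the same change of level moves a barrier by 11.0 kcal/mol in the median and a pair's gap by 0.3 kcal/mol, sizes without sign; eight of ten gaps move by 0.7 kcal/mol or less; taken over the 103 pairs whose gap is called at B3LYP-D3(BJ)/def2-SVP: the same order at ωB97M-V/def2-TZVP in 89, the other order in none, too close to call in 14; this pair is one of those counted.

Should a further pair of this class come up, the estimate of the gap at ωB97M-V/def2-TZVP is the gap at B3LYP-D3(BJ)/def2-SVP, to within 0.7 kcal/mol in eight cases of ten; a barrier by itself moves by 11.0 kcal/mol in the median, at least twice as far as a gap (0.3 kcal/mol); what is counted is what the change of level does to a pair's gap, not the error of either level.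

For this pair the gap's move is 0.0 kcal/mol: within the 0.7 kcal/mol that covers eight cases of ten; and the order stands: the lower barrier is the cyanomethyl member's at B3LYP-D3(BJ)/def2-SVP and at ωB97M-V/def2-TZVP.

How often such an estimate holds was counted on some computed cases of the class; for further cases it may hold less often.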